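`[H]/N=[C:5]1/[C:3](=C)[C:9](=O)[CH2:2]1`

Look at the four carbons C5, C3, C9 and C2, which make up the ring of `[H]/N=[C:5]1/[C:3](=C)[C:9](=O)[CH2:2]1`. C5 bears the imine nitrogen, C3 bears the methylene group outside the ring, C9 is the carbonyl carbon and C2 is the ring methylene. What has to happen for this ring to give `N=[C:5]=[CH2:2]` and `C=[C:3]=[C:9]=O`? Read it off the structures with me. C2-C9 breaks, and C5-C3 breaks. These two bonds lie opposite each other, so the ring comes apart into two pieces of two ring carbons each. Then C2-C5 rises to a double bond in the fragment that keeps the nitrogen, and C9-C3 rises to a double bond in the fragment that keeps the oxygen. At the saddle point the reacting atoms form a ring of four atoms, the same four carbons you began with.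

Where do the geometries come from? The saddle point and the minima on both sides of it were optimised at B3LYP-D3(BJ)/def2-SVP in the gas phase, and every other level you will meet here is a single point on those structures. That leaves you with two questions. How much does the barrier move when the level changes? And how high is it at each level?

You need a convention before any energy: energies are given in electronic energy at B3LYP-D3(BJ)/def2-SVP in the gas phase, unless something else is named, and a barrier is counted from the minimum at the reactant end of the path.

Take the shifts before the barriers, going through the levels one name at a time. For the level that stands closest in name to the geometry's own, the calculation gives a plain statement: going from B3LYP-D3(BJ)/def2-SVP to B3LYP/def2-SVP//B3LYP-D3(BJ)/def2-SVP, in electronic energy in the gas phase, moves the barrier, counted from the minimum at the reactant end of the path, by 0.4 kcal/mol, which counts as about the same. What about the next level in the row? There, going from B3LYP-D3(BJ)/def2-SVP to M06-2X/def2-TZVP//B3LYP-D3(BJ)/def2-SVP, in electronic energy in the gas phase, moves the barrier, counted from the minimum at the reactant end of the path, by 0.9 kcal/mol, which counts as about the same. And the remaining one? Here, going from B3LYP-D3(BJ)/def2-SVP to ωB97M-V/def2-TZVP//B3LYP-D3(BJ)/def2-SVP, in electronic energy in the gas phase, raises the barrier, counted from the minimum at the reactant end of the path, by 3.7 kcal/mol.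

Now you can ask for the heights themselves, in the same order of levels. By the calculation, the barrier in electronic energy above the minimum at the reactant end of the path in the gas phase, always with the saddle point and the minima on both sides as optimised at B3LYP-D3(BJ)/def2-SVP, comes to 66.9 kcal/mol at B3LYP-D3(BJ)/def2-SVP, 66.5 kcal/mol at B3LYP/def2-SVP, 67.7 kcal/mol at M06-2X/def2-TZVP and 70.5 kcal/mol at ωB97M-V/def2-TZVP.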